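I start with what stays put. Both reactions use the same diene, `C=C/C=C/[N+](=O)[O-]`, with a nitro group on one end and a bare methylene on the other. Both bring an aldehyde to it. I write out the reaction for the dimethylcarbamoyl member: `O=[N+]([O-])/[CH:7]=[CH:3]/[CH:9]=[CH2:5].CN(C)C(=O)C[CH:6]=[O:4]>>CN(C)C(=O)C[C@H:6]1[CH2:5][CH:9]=[CH:3][C@@H:7]([N+](=O)[O-])[O:4]1`. I read the atoms off. C5 is the methylene end of the diene, and C6 is the aldehyde carbon. C7 carries the nitro group, and O4 is the aldehyde oxygen. Two bonds form, C5-C6 and C7-O4, and a ring of six atoms closes. C9-C3 rises to a double bond. C6-O4, C7-C3 and C5-C9 each drop to a single bond.

Now the one change. One aldehyde is `CN(C)C(=O)C[CH:6]=[O:4]`. The other is `[O:4]=[CH:6]Cc1ccco1`. In each, a methylene hangs on C6, an atom that gains a bond. The varied group stands on that methylene, one atom removed from C6. It is dimethylcarbamoyl in one member and 2-furyl in the other. The diene end is untouched.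

I have two questions. What does this swap do to the barrier? What does it do at the transition state?

I need energies for the first one. Here the level is ωB97M-V/def2-TZVP//B3LYP-D3(BJ)/def2-SVP in the gas phase, energies are told in electronic energy and a barrier is measured from the separated molecules, save where something else is named. In the calculation, from the dimethylcarbamoyl member to the 2-furyl member the barrier in electronic energy above the separated molecules at ωB97M-V/def2-TZVP//B3LYP-D3(BJ)/def2-SVP in the gas phase goes up by 1.6 kcal/mol, from 23.3 kcal/mol to 24.9 kcal/mol.

On to the transition states, one member at a time. The bond orders are of Wiberg's kind, in the IAO basis and the charges are IAO charges, at B3LYP-D3(BJ)/def2-SVP. The methylene hangs on C6. The bond to ask about next is C5-C6, and I set it beside C7-O4. Which of the two has come further? C5-C6 is further along than C7-O4 at the transition state of the dimethylcarbamoyl member. I turn to the other member: at the transition state of the 2-furyl member, C5-C6 is further along than C7-O4.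

Where on the path do the two saddle points stand? The transition state is central in both members.

I still want the overall progress of the bonds, the charges on the four atoms that bond, and how evenly the two new bonds change. The two members are about the same in the mean share of their change in bond order that the two forming bonds have made, the charge on C5, the charge on C7, the charge on C6, the charge on O4 and the synchronicity, all at the transition state.

Now the far end of the step. The products are `CN(C)C(=O)C[C@H]1CC=C[C@@H]([N+](=O)[O-])O1` and `O=[N+]([O-])[C@@H]1C=CC[C@H](Cc2ccco2)O1`. As computed, the reaction energy in electronic energy between the separate, relaxed molecules of the two sides at ωB97M-V/def2-TZVP//B3LYP-D3(BJ)/def2-SVP in the gas phase for the dimethylcarbamoyl member, -31.6 kcal/mol, and that for the 2-furyl member, -31.1 kcal/mol, are about the same.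

I look once more at the two barriers, this time at the level of the geometries. As the calculation has it, the barrier in electronic energy above the separated molecules at B3LYP-D3(BJ)/def2-SVP in the gas phase for the 2-furyl member, 19.0 kcal/mol, is higher than that for the dimethylcarbamoyl member, 16.3 kcal/mol.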